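Which groups sit on or next to the atoms that react? The drawing has to answer that: `Br[c:5]1[cH:4][cH:6]o[cH:1]1.O=C1C=C(Br)C(=O)[CH:8]=[CH:7]1>>O=C1C=C(Br)C(=O)[C@H:8]2[C@H:1]3O[C@H:6]([CH:4]=[C:5]3Br)[C@@H:7]12`. In `Br[c:5]1[cH:4][cH:6]o[cH:1]1`, the ring oxygen links C1 and C6, and a bromine stands on C5, a neighbour of C1. In `O=C1[CH:7]=[CH:8]C(=O)C(Br)=C1`, C7 and C8 each bear one hydrogen and are each bonded to a carbonyl carbon, and a bromine sits on the ring's other double bond. Two bonds form, C6-C7 and C1-C8. C4-C5 rises to a double bond, and C7-C8 drops to a single bond. As drawn, from left to right, this step is a Diels-Alder reaction. At the transition state the reacting atoms form a ring of six atoms, and the arrangement is exo.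

What could be anticipated from these structures alone? One would expect the carbonyl groups beside C7 and C8 to make the quinone a strongly activated dienophile. The forecaster reasoned that the ring bromine would make that ring still more electron-poor. The forecaster thought the bromine on C5 would weaken the diene slightly. It reasoned that furan would be a reluctant diene because it would give up the stabilization of its ring. The forecaster concluded that the barrier would lie at the usual level for an activated dienophile. It reasoned that two new sigma bonds would be paid for with two pi bonds and the stabilization of the furan ring. The forecaster expected the step to be downhill in electronic energy.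

Before any number can mean anything, its terms must be fixed: unless the sentence names something else, read every energy as electronic energy at ωB97M-V/def2-TZVP on geometries from B3LYP-D3(BJ)/def2-SVP in the gas phase and every barrier as measured from the separated molecules. How high, then, is the saddle point? The calculation finds a barrier of 14.1 kcal/mol in electronic energy above the separated molecules at ωB97M-V/def2-TZVP//B3LYP-D3(BJ)/def2-SVP in the gas phase. The blind forecast of 15.0 kcal/mol for the barrier in electronic energy above the separated molecules at ωB97M-V/def2-TZVP//B3LYP-D3(BJ)/def2-SVP in the gas phase came out 0.9 kcal/mol too high, which counts as a hit.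

Is that number tied to one method? The geometries can stay while the energy is evaluated anew. With the saddle point and the minima on both sides kept as optimised at B3LYP-D3(BJ)/def2-SVP, the barrier in electronic energy above the separated molecules in the gas phase comes to 11.4 kcal/mol at B3LYP-D3(BJ)/def2-SVP, 20.8 kcal/mol at B3LYP/6-31G(d), 10.7 kcal/mol at B3LYP-D3(BJ)/6-31G(d), 12.6 kcal/mol at ωB97X-D/def2-SVP and 14.1 kcal/mol at ωB97M-V/def2-TZVP. What does each departure from the geometry's own level amount to? With B3LYP-D3(BJ)/def2-SVP as the reference, B3LYP/6-31G(d)//B3LYP-D3(BJ)/def2-SVP gives a barrier, counted from the separated molecules, that is 9.4 kcal/mol higher, in electronic energy in the gas phase. Next, with B3LYP-D3(BJ)/def2-SVP as the reference, B3LYP-D3(BJ)/6-31G(d)//B3LYP-D3(BJ)/def2-SVP moves the barrier, counted from the separated molecules, by no more than 0.7 kcal/mol, in electronic energy in the gas phase: the two values count as about the same. And the third comparison: with B3LYP-D3(BJ)/def2-SVP as the reference, ωB97X-D/def2-SVP//B3LYP-D3(BJ)/def2-SVP gives a barrier, counted from the separated molecules, that is 1.2 kcal/mol higher, in electronic energy in the gas phase.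

Does the medium matter? At B3LYP-D3(BJ)/def2-SVP, in electronic energy, a conductor-like polarizable continuum model of acetonitrile in place of the gas phase moves the barrier, counted from the separated molecules, by 0.7 kcal/mol: the two values count as about the same; at B3LYP-D3(BJ)/def2-SVP, in electronic energy, the SMD (solvation model based on density) continuum model of acetonitrile in place of the gas phase moves the barrier, counted from the separated molecules, by 0.3 kcal/mol: the two values count as about the same. Then the second solvent: at B3LYP-D3(BJ)/def2-SVP, in electronic energy, a conductor-like polarizable continuum model of toluene in place of the gas phase moves the barrier, counted from the separated molecules, by 0.4 kcal/mol: the two values count as about the same; at B3LYP-D3(BJ)/def2-SVP, in electronic energy, the SMD (solvation model based on density) continuum model of toluene in place of the gas phase moves the barrier, counted from the separated molecules, by 0.4 kcal/mol: the two values count as about the same.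

Where does the step lead? The step comes with a reaction energy of -14.3 kcal/mol in electronic energy between the separate, relaxed molecules of the two sides at ωB97M-V/def2-TZVP//B3LYP-D3(BJ)/def2-SVP in the gas phase. The blind forecast of -14.0 kcal/mol for the reaction energy in electronic energy between the separate, relaxed molecules of the two sides at ωB97M-V/def2-TZVP//B3LYP-D3(BJ)/def2-SVP in the gas phase came out 0.3 kcal/mol too high, which counts as a hit. The path has a reaction energy of -7.7 kcal/mol in electronic energy between the minima at the two ends of the path at ωB97M-V/def2-TZVP//B3LYP-D3(BJ)/def2-SVP in the gas phase. The same path also has a reaction energy of 0.0 kcal/mol in electronic energy between the minima at the two ends of the path at B3LYP-D3(BJ)/def2-SVP in the gas phase.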